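Let us start at the board with what is drawn: `Fc1c(F)c(F)c([C:5]([C:3]2=[C:4]([CH3:2])CCC2)=[O:8])c(F)c1F>>Fc1c(F)c(F)c(/[C:5](=[C:3]2\CCC[C:4]2=[CH2:2])[OH:8])c(F)c1F`. On the left, C4 carries a methyl group, whose carbon is C2, and H2 is one of its hydrogens. Its ring neighbour C3 carries the carbonyl carbon C5, and C5 holds O8 and a pentafluorophenyl ring. The molecule also contains a five-membered carbocycle with one double bond. On the right, the former H2 sits on O8, and the carbocycle bears an exocyclic methylene group.

As drawn, from left to right, this step is a [1,5] sigmatropic shift of hydrogen from a methyl group, cis to the carbonyl group, to the oxygen of an enone or enal, giving a dienol. We read the bond changes off the two drawings. H2-C2 breaks and H2-O8 forms. C2-C4 rises to a double bond, and so does C3-C5, while C4-C3 and C5-O8 each drop to a single bond.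

How high is the saddle point that carries H2 from C2 to O8? What reaction energy belongs to the step? How far do those numbers differ from one level to the next?

We find the saddle point and the minima on both sides at B3LYP-D3(BJ)/def2-SVP, and every other level is a single point on those geometries. Unless something else is named, barriers are counted from the reactant at its lowest located minimum and given in electronic energy, in the gas phase, at B3LYP-D3(BJ)/def2-SVP. For the climb, the calculation gives a barrier that comes to 28.1 kcal/mol above the reactant at its lowest located minimum, in electronic energy at B3LYP-D3(BJ)/def2-SVP in the gas phase. Beside it stands a reaction energy that comes to 11.6 kcal/mol between the reactant and the product, each at its lowest located minimum, in electronic energy at B3LYP-D3(BJ)/def2-SVP in the gas phase.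

What happens when the dispersion term comes off the energy? We now have a barrier that comes to 28.6 kcal/mol above the reactant at its lowest located minimum, in electronic energy at B3LYP/def2-SVP//B3LYP-D3(BJ)/def2-SVP in the gas phase. Beside it stands a reaction energy that comes to 12.2 kcal/mol between the reactant and the product, each at its lowest located minimum, in electronic energy at B3LYP/def2-SVP//B3LYP-D3(BJ)/def2-SVP in the gas phase. At B3LYP-D3(BJ)/def2-SVP, in electronic energy, the D3(BJ) dispersion term moves the barrier, counted from the reactant at its lowest located minimum, by 0.5 kcal/mol: the two values count as about the same.

Now we turn to a second functional, with two basis sets in turn. The first single point brings a barrier that comes to 32.7 kcal/mol above the reactant at its lowest located minimum, in electronic energy at M06-2X/6-31G(d)//B3LYP-D3(BJ)/def2-SVP in the gas phase. With it comes a reaction energy that comes to 13.6 kcal/mol between the reactant and the product, each at its lowest located minimum, in electronic energy at M06-2X/6-31G(d)//B3LYP-D3(BJ)/def2-SVP in the gas phase. Set against B3LYP-D3(BJ)/def2-SVP, M06-2X/6-31G(d)//B3LYP-D3(BJ)/def2-SVP raises the barrier, counted from the reactant at its lowest located minimum, by 4.6 kcal/mol; both barriers are in electronic energy in the gas phase.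

On the second basis set, the calculation arrives at a barrier that comes to 30.1 kcal/mol above the reactant at its lowest located minimum, in electronic energy at M06-2X/def2-TZVP//B3LYP-D3(BJ)/def2-SVP in the gas phase. Next to that we write a reaction energy that comes to 8.9 kcal/mol between the reactant and the product, each at its lowest located minimum, in electronic energy at M06-2X/def2-TZVP//B3LYP-D3(BJ)/def2-SVP in the gas phase. Set against B3LYP-D3(BJ)/def2-SVP, M06-2X/def2-TZVP//B3LYP-D3(BJ)/def2-SVP raises the barrier, counted from the reactant at its lowest located minimum, by 2.0 kcal/mol; both barriers are in electronic energy in the gas phase.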